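The bonds to be made and broken are named here by the atom labels of the reaction `c1cc([C:7]#[N+:3][S-:2])ccc1C1CC1.Br[C:1]#[CH:8]>>Br[c:1]1[s:2][n:3][c:7](-c2ccc(C3CC3)cc2)[cH:8]1`. The step drawn here, read from left to right, is a 1,3-dipolar cycloaddition of a nitrile sulfide to an alkyne. Two bonds form: C7-C8, between the aryl-bearing carbon of the nitrile sulfide and the hydrogen-bearing carbon of the alkyne, and S2-C1, between the sulfur and the bromine-bearing carbon. In the nitrile sulfide, a triple bond joins C7 to N3, N3 carries the formal positive charge, and the S2 bonded to it carries the formal negative charge. C7 also bears a benzene ring, which holds a cyclopropyl group at the position para to C7. The alkyne is terminal: a triple bond joins C1 and C8, C1 bears the bromine and C8 a hydrogen. The product contains a five-membered ring, running S2, N3, C7, C8, C1 and back to S2. Nothing in the drawing breaks outright: written with localised bonds, the ring has a double bond at C7-N3 where the nitrile sulfide has a triple bond, and a double bond at C8-C1 where the alkyne has a triple bond. The formal charges on N3 and S2 are absent from the product, which is drawn neutral. The geometries are those optimised in the gas phase, and a solvent model enters by single-point energies on them; the barriers told here are electronic energies, all at B3LYP-D3(BJ)/def2-SVP; barriers are heights above the separated molecules. This step's barrier stands at 8.1 kcal/mol in the gas phase and at 10.3 kcal/mol in a conductor-like polarizable continuum model of acetonitrile; the shift with the change of medium is +2.2 kcal/mol. Looking at all 413 counted steps of this class, the barrier shifts by a median of +2.5 kcal/mol, in eight of ten steps by +1.9 kcal/mol to +3.8 kcal/mol; this step, itself counted, lies within that span. Turning to a further step of this class, add 2.5 kcal/mol to its barrier in the gas phase to estimate the one in the conductor-like model of acetonitrile, the margin being 1.3 kcal/mol (so far does the span reach from its median); the margin takes up the spread of the shift: how near a continuum model comes to a real solvent is another matter; the margin of this class is larger than half of its median shift (1.3 kcal/mol against 2.5 kcal/mol): in eight of ten counted steps the barrier shifts the same way, by +1.9 kcal/mol at one end and +3.8 kcal/mol at the other. This step's barrier by the rule is 8.1 kcal/mol plus 2.5 kcal/mol, which is 10.6 kcal/mol, beside 10.3 kcal/mol computed in the conductor-like model of acetonitrile; the gap, 0.3 kcal/mol, lies inside the margin; without the 2.5 kcal/mol of the rule the gap is 2.2 kcal/mol.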